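Start with what the forecaster could see, and what it could not. It had the structures, the bonds that change, the level, the medium and the question, and it had no number of the calculation. You get the same view now. Here is the reaction as drawn: `c12ccc[n:2]c1[nH]nc2NC(=O)CN1CCN(c2ccccc2)CC1.[Br:7][CH2:8]c1ccc(cc1)F>>c1ccccc1N1CCN(CC1)CC(=O)Nc1c2ccc[n+:2]([CH2:8]c3ccc(cc3)F)c2[nH]n1.[Br-:7]`. What can you read off this drawing? N2 is a ring nitrogen of the substrate, C8 is the methylene carbon of the fluorobenzyl bromide, and Br7 is bonded to C8. In the product, N2 carries a formal positive charge and a bond to C8, and Br7 is a bromide anion. On the left stand two neutral molecules, on the right two ions. The change drawn is a substitution of halide by the ring nitrogen of a pyridine-type ring.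

How high should the barrier be? The forecaster reasoned that separating charge between two neutral molecules would be costly. The forecaster expected the benzylic position to help, because the aromatic ring of the fluorobenzyl group should delocalise charge at C8. It thought the para fluorine would have little net effect. The forecaster judged N2 to be a moderately good nucleophile. The forecaster argued that dispersion contact and the strong dipole should help the electronic barrier. The forecaster reasoned that bringing two molecules together would add free energy through lost translational and rotational entropy. What about the bonds? The forecaster expected a late but loose transition state. It expected C8-Br7 to be much stretched there. It expected N2-C8 to stand well longer than its final value.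

Now you can turn to the calculation. Behind the energies and geometries stands the neural network potential OrbMol v2. Here, values are gas-phase free energy (low modes after Grimme, at 298 K and 1 atm), counted from the separate molecules, except where stated. How high is the climb? The calculation arrives at a barrier of 39.5 kcal/mol. The blind guess of 27.0 kcal/mol for the barrier lies 12.5 kcal/mol under the calculated value. The path was followed from a single initial conformer.

What does the saddle point look like? The three reacting atoms form an angle N2-C8-Br7 of 158° at the transition state. A word on terms: GFN2-xTB supplied both the charges and the Wiberg bond orders. Where has the charge gone? The substrate has given up charge at the transition state, and the fluorobenzyl bromide has taken up charge at the saddle point. The computed structure has an N2-C8 bond order of 0.35 in the transition state and a C8-Br7 bond order of 0.44.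

Take N2-C8 and set the two pictures side by side. You have an N2-C8 separation of 1.50 Å in the path's last minimum, against N2-C8 measuring 1.95 Å at the saddle point. The guess of 2.08 Å for N2-C8 is 0.13 Å longer than the calculated value.

Now look at the bond to bromine. You have C8-Br7 at 1.96 Å at the reactant end of the path, against C8-Br7 measuring 2.59 Å at the transition state. The guess of 2.52 Å for C8-Br7 is 0.07 Å shorter than the calculated value. The potential mimics ωB97M-V with def2-TZVPD.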